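`C/[C:1]([C:4](=[O:5])[NH:6]C)=[C:8](/C)N`

C1 and C8 are joined by a double bond in `C/[C:1]([C:4](=[O:5])[NH:6]C)=[C:8](/C)N>>C[C:1](=[C:4]=[O:5])[C:8](C)(N)[NH:6]C`. C1 carries a methyl group and the carbonyl carbon C4, and C4 in turn carries O5 and the methylamino nitrogen N6, so the reactant holds an amide. C8 carries a second methyl group and a free amino group. In the product C8 is a saturated carbon bearing that methyl group, the free amino group, N6 and C1, so two nitrogens share one carbon. C4 now stands in a ketene, with double bonds to C1 and to O5. One bond forms, N6-C8, and one breaks, N6-C4. C1-C8 drops to a single bond and C4-C1 rises to a double bond. N6, C4, C1 and C8 make up a ring of four atoms at the transition state, and O5 stands outside it.

From these structures one would expect a push-pull system, since the amino group on C8 should feed electrons through the double bond toward the carbonyl group. C8 should then be the natural electrophilic site for an internal nucleophile. The forecaster reasoned that N6 would be a weak nucleophile, because its lone pair would be tied up with C4 and O5. The forecaster judged that the product would be costly on every count: the amide would be lost, a ketene would be created and the conjugated enamine at C8 would be given up. The forecaster concluded that the step should be strongly endothermic, and that the transition state should lie close to the product in geometry. A late transition state was therefore expected. The forecaster thought that the ring of four atoms, the cleavage of the amide and the ketene formation would stack together in the barrier. The forecaster argued that the attack of N6 on C8 should lead the way. N6-C4 should let go only once the new bond had developed, with O5 taking up the negative charge. The forecaster pictured two distinct stages around a single transition state.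

The calculation now takes over, along the path from the reactant end to the product end. Energies need a convention: energies are given in electronic energy at B3LYP-D3(BJ)/def2-SVP in the gas phase, unless something else is named, and a barrier is counted from the minimum at the reactant end of the path. Bonds need one as well: the bond orders are of Wiberg's kind, in the IAO basis and the charges are IAO charges. Where does the transition state stand among the bond changes? The transition state lies at 48% of the stretch of the path in which the bonds change. The two bonds on N6 are the ones to read at the saddle point. At 48% of the stretch of the path in which the bonds change the electronic energy at B3LYP-D3(BJ)/def2-SVP in the gas phase is 43.4 kcal/mol above the minimum at the reactant end of the path, with N6-C8 at 1.96 Å (bond order 0.45), N6-C4 at 1.55 Å (0.80). The climb to this point comes out as a barrier of 43.4 kcal/mol in electronic energy above the minimum at the reactant end of the path at B3LYP-D3(BJ)/def2-SVP in the gas phase. Beside it stands a barrier of 43.6 kcal/mol in electronic energy above the minimum at the reactant end of the path at ωB97M-V/def2-TZVP//B3LYP-D3(BJ)/def2-SVP in the gas phase. The blind forecast of 52.0 kcal/mol for the barrier in electronic energy above the minimum at the reactant end of the path at B3LYP-D3(BJ)/def2-SVP in the gas phase lies 8.6 kcal/mol over the calculated value. On the position of the saddle point, the blind forecast that the transition state would be late does not hold: judged by how far the bond changes have come, the transition state is early.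

The next place to look lies past the saddle point, where the same two bonds on N6 can be read again. At 75% of the stretch of the path in which the bonds change the electronic energy at B3LYP-D3(BJ)/def2-SVP in the gas phase is 37.8 kcal/mol above the minimum at the reactant end of the path, with N6-C8 at 1.56 Å (bond order 0.84), N6-C4 at 1.81 Å (0.48). At 75% of that stretch the path is not yet at its end: the energy there lies 6.1 kcal/mol above the minimum at the product end of the path. The step carries a reaction energy in electronic energy between the minima at the two ends of the path at B3LYP-D3(BJ)/def2-SVP in the gas phase that comes to 31.7 kcal/mol. What of the timing of N6-C8 and N6-C4? The blind forecast that N6-C8 would change before N6-C4 along the path has the numbers leaning its way: they put N6-C8 ahead, though not by enough on every measure for a firm call. And the path as a whole, in one run of changes or several? The forecast that the path would run in two stages does not hold: along the path the bonds change in one stage.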